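`Cc1ccc(S(=O)(=O)O[C@H](Cc2ccccc2)[C:3](C)=[O:2])cc1.[RuH:6]<-1<-2<-3<-4<-56(<-[c]7(C)[cH]1[cH]2[c]3([cH]4[cH]75)C(C)C)<-[NH:5](CC[O]6)C>>Cc1ccc(S(=O)(=O)O[C@H](Cc2ccccc2)[C@@H:3](C)[OH:2])cc1.[Ru:6]<-1<-2<-3<-4<-56([N:5](C)CC[O]6)<-[c]6(C(C)C)[cH]5[cH]4[c]1(C)[cH]3[cH]26`

As drawn, C3-H6 and O2-H5 form while Ru6-H6 and N5-H5 break. What happens here is the reduction of a carbonyl group by a ruthenium hydride and the amine bound beside it. In the starting complex Ru6 holds cymene and an amino alkoxide. The cymene ring holds the metal side-on through all its ring carbons and bears a methyl group and an isopropyl group. Ru6 also holds H6 as a hydride, and N5, which carries a methyl group and H5, is tied through a two-carbon link to the alkoxide oxygen on the metal. The source of both geometries and energies is a neural network potential, OrbMol v2. The other partner is a ketone: C3 bears O2, a methyl group, and a carbon that holds a benzyl group and a tosyloxy group. At the finish C3 is an alcohol carbon and a new stereocentre beside the old one, and N5 has become an amido nitrogen on Ru6.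

The drawing leaves questions open. Do the two partners stay together as a unit? Do hydride and proton travel in a single passage, or does a stopping place lie between them? How far has each hydrogen gone at the top, and what does the passage cost?

At the start and at the end the two drawn molecules make up a single complex. This is a single step of the cycle, from a complex treated as already formed. No bond lengths are given for the start and the end, as too few were checked. The path runs through to the alcohol, and it is less sure that no ion pair, with the hydride alone moved, lies on the way behind a saddle point of its own. The hydride still bridges metal and carbon at the saddle point, nearer to carbon, while the proton is on the move. At the top Ru6-H6 is 1.94 Å, and C3-H6 measures 1.19 Å at the top. At the top N5-H5 comes to 1.18 Å, while at the top O2-H5 reads 1.33 Å. O2-C3 is 1.34 Å at the top, and Ru6-N5 is 2.10 Å at the top. At the top the angle Ru6-H6-C3 comes to 151°, and the angle N5-H5-O2 measures 170° at the top.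

OrbMol v2 imitates ωB97M-V/def2-TZVPD, and a small network taught at that level on like steps corrected its electronic energies. The energy profile of the step comes next. Gas-phase electronic energy is meant, measured from the starting form. The path crosses a saddle point 15.7 kcal/mol above the start. A single conformer and arrangement of the partners was followed, and a lower one is not ruled out. The step ends 4.8 kcal/mol above its start, which leaves 10.9 kcal/mol for the reverse step. Zero-point energy is not part of the electronic energies, and a hydrogen moves in this step.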